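`[CH2:5]=[N+:6]=[N-:1].FC(F)(F)[C:2]#[N:7]`

Which bonds have to be made and broken between C5, C2, N1 and N7 in `[CH2:5]=[N+:6]=[N-:1].FC(F)(F)[C:2]#[N:7]>>FC(F)(F)[C:2]1=[N:7][N:1]=[N:6][CH2:5]1`?

As drawn, from left to right, this step is a 1,3-dipolar cycloaddition of a diazo compound to a nitrile.

Two bonds form, C5-C2 and N1-N7. No bond breaks outright: every other drawn change is a change of bond order between atoms that stay joined.

What is the first molecule? It is diazomethane, `[CH2:5]=[N+:6]=[N-:1]`, a chain of three heavy atoms, C5, N6 and N1. C5 is a methylene carbon with two hydrogens and a double bond to N6. N6, in the middle of the chain, carries a formal positive charge. N1, the terminal nitrogen, carries a formal negative charge and has no substituent.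

What is the second molecule? It is trifluoroacetonitrile, `[N:7]#[C:2]C(F)(F)F`. C2 is the carbon of the cyano group, joined to N7 by a triple bond, and it bears the trifluoromethyl group. N7 is the terminal nitrogen of the cyano group and has no substituent.

Which atom meets which? The methylene carbon C5 meets the cyano carbon C2, and the terminal nitrogen N1 meets the cyano nitrogen N7. Each end of the three-atom chain thus finds one end of the triple bond.

What becomes of the bonds already present? C5-N6 drops to a single bond. C2-N7 drops to a double bond. N6-N1 is drawn as a double bond in reactant and product alike.

What is new in the product, `FC(F)(F)[C:2]1=[N:7][N:1]=[N:6][CH2:5]1`? It has a ring of five atoms, closed by the two new bonds, and it carries no formal charges. C5 is now a ring methylene between N6 and C2, and C2 keeps its trifluoromethyl group.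

Counted from the separated molecules; in this class two molecules meet at the saddle point; all at B3LYP-D3(BJ)/def2-SVP in the gas phase, the geometries and harmonic frequencies too. The energy that vibrations keep at absolute zero, the zero-point energy, differs between starting point and saddle point: that difference is added. The barrier goes from 7.3 kcal/mol in electronic energy to 9.0 kcal/mol with zero-point energy: by +1.7 kcal/mol. Four in five of 47 counted reactions of the class show a correction from +0.9 kcal/mol to +1.8 kcal/mol, median +1.4 kcal/mol. Among these reactions a correction of +1.4 kcal/mol brought the electronic barrier to the one with zero-point energy, within a margin of 0.5 kcal/mol, in at least four cases in five. For this reaction the sum is 8.7 kcal/mol, the computed barrier 9.0 kcal/mol: a gap of 0.3 kcal/mol, inside the margin.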